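Groups first, read straight off the drawing: `C[C:6](=[NH:9])[O:4][CH2:8]/[CH:1]=[CH:7]/c1ccccc1>>C[C:6]([NH:9][C@@H:7](c1ccccc1)[CH:1]=[CH2:8])=[O:4]`. The step drawn here, read from left to right, is a [3,3]-sigmatropic rearrangement of an allylic imidate to an amide (the Overman type). On the left, C6 carries a methyl group, a double bond to N9, which has one hydrogen, and a single bond to O4. O4 links on to C8, a methylene carbon bonded to C1. C1 is double-bonded to C7, and C7 carries the phenyl group, drawn trans to C8 across that double bond. On the right, the molecule is an amide, with O4 as the carbonyl oxygen on C6 and N9 as the amide nitrogen. C7 bears N9, the phenyl group, one hydrogen and C1, and is drawn as a stereocentre. C1 and C8 make up a terminal vinyl group. Now the bonds: N9-C7 forms and O4-C8 breaks. In the same step, C6-O4 rises to a double bond, N9-C6 drops to a single bond, C8-C1 rises to a double bond and C1-C7 drops to a single bond. At the saddle point the reacting atoms form a ring of six atoms, a chair. No structure was relaxed in a solvent model: each such model acts on the gas-phase geometries as they are; as its zero a barrier has the reactant at its lowest located minimum; all barriers rest on electronic energies from B3LYP-D3(BJ)/def2-SVP. This step's barrier is 37.0 kcal/mol in the gas phase and 34.3 kcal/mol in a conductor-like polarizable continuum model of acetonitrile, and the shift is -2.7 kcal/mol. Across the 395 steps counted in this class, the same change of medium shifts the barrier by -1.9 kcal/mol in the median, and by -3.3 kcal/mol to -0.4 kcal/mol in eight of ten; this step, itself counted, lies within that span. For a further step that belongs to this class, the class's rule gives that step's barrier in the conductor-like model of acetonitrile as the one in the gas phase less 1.9 kcal/mol; the margin that goes with the estimate is 1.5 kcal/mol, the farthest that the span runs from its median; the margin speaks of the shift alone and leaves open whether the continuum model is right; at 1.5 kcal/mol the margin is over half of the median's 1.9 kcal/mol: the rule says which way the barrier shifts rather than how far. With this step's own numbers the rule reads 37.0 kcal/mol less 1.9 kcal/mol, or 35.1 kcal/mol; computed in the conductor-like model of acetonitrile, the barrier is 34.3 kcal/mol, a distance of 0.8 kcal/mol, inside the margin; with nothing taken off the gap would be 2.7 kcal/mol.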